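For the step `C=C/[CH:7]=[N+:4](/C)[O-:9].C/[CH:3]=[CH:5]/C(F)(F)F>>C=C[C@H:7]1[N:4](C)[O:9][C@H:3](C)[C@H:5]1C(F)(F)F`, what exactly is meant by the barrier of this saddle point?

Two bonds have to be made, C7-C5 and O9-C3. C7-N4 drops to a single bond, and C5-C3 drops to a single bond. The step drawn here, read from left to right, is a 1,3-dipolar cycloaddition of a nitrone to an alkene. In the drawn reactants N4 bears the positive charge and O9 the negative one, while the drawn product is neutral. C7 carries the vinyl group, C3 a methyl group and C5 the trifluoromethyl group. The reacting atoms form a ring of five atoms at the transition state, which is endo with methyl as the reference group.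

How high is the saddle point above the separated molecules? How far does that figure shift with the kind of energy, with the level and with the medium?

Energies are given in electronic energy at ωB97M-V/def2-TZVP//B3LYP-D3(BJ)/def2-SVP in the gas phase and a barrier is counted from the separated molecules, unless something else is named. On that footing the calculation finds a barrier of 15.7 kcal/mol above the separated molecules, in electronic energy at ωB97M-V/def2-TZVP//B3LYP-D3(BJ)/def2-SVP in the gas phase for this saddle point.

Taking the zero-point term into the energy, the step shows a barrier of 17.0 kcal/mol above the separated molecules, in electronic energy with zero-point energy at ωB97M-V/def2-TZVP//B3LYP-D3(BJ)/def2-SVP in the gas phase. Enthalpy gives a barrier of 16.3 kcal/mol above the separated molecules, in enthalpy at ωB97M-V/def2-TZVP//B3LYP-D3(BJ)/def2-SVP in the gas phase. The free energy of activation is the difference in Gibbs free energy between the transition state and the separated reactants, each in its standard state at the chosen temperature. With harmonic modes the step has a barrier of 31.1 kcal/mol above the separated molecules, in free energy (harmonic, 1 atm) at ωB97M-V/def2-TZVP//B3LYP-D3(BJ)/def2-SVP in the gas phase. The low modes after Grimme give a barrier of 31.4 kcal/mol above the separated molecules, in free energy (low modes after Grimme, 1 atm) at ωB97M-V/def2-TZVP//B3LYP-D3(BJ)/def2-SVP in the gas phase. Going over to the other standard state, the harmonic treatment has a barrier of 29.2 kcal/mol above the separated molecules, in free energy (harmonic, 1 M) at ωB97M-V/def2-TZVP//B3LYP-D3(BJ)/def2-SVP in the gas phase. The Grimme treatment there has a barrier of 29.5 kcal/mol above the separated molecules, in free energy (low modes after Grimme, 1 M) at ωB97M-V/def2-TZVP//B3LYP-D3(BJ)/def2-SVP in the gas phase.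

Now the geometries stay as they are and only the level changes: one set of structures, the saddle point and the minima on both sides as optimised at B3LYP-D3(BJ)/def2-SVP, gives a barrier in electronic energy above the separated molecules in the gas phase of 10.8 kcal/mol at B3LYP-D3(BJ)/def2-SVP, 20.7 kcal/mol at B3LYP/6-31G(d), 10.6 kcal/mol at M06-2X/6-31G(d), 16.7 kcal/mol at ωB97X-D/6-311+G(d,p) and 15.7 kcal/mol at ωB97M-V/def2-TZVP. Taking the levels in turn, set against B3LYP-D3(BJ)/def2-SVP, B3LYP/6-31G(d)//B3LYP-D3(BJ)/def2-SVP raises the barrier, counted from the separated molecules, by 9.9 kcal/mol; both barriers are in electronic energy in the gas phase. Next, set against B3LYP-D3(BJ)/def2-SVP, M06-2X/6-31G(d)//B3LYP-D3(BJ)/def2-SVP moves the barrier, counted from the separated molecules, by 0.2 kcal/mol: the two values count as about the same; both barriers are in electronic energy in the gas phase. Then, set against B3LYP-D3(BJ)/def2-SVP, ωB97X-D/6-311+G(d,p)//B3LYP-D3(BJ)/def2-SVP raises the barrier, counted from the separated molecules, by 5.9 kcal/mol; both barriers are in electronic energy in the gas phase.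

Last comes the surrounding medium, and the barrier, counted from the separated molecules, rises by 3.1 kcal/mol on the way from the gas phase into a conductor-like polarizable continuum model of acetonitrile, at B3LYP-D3(BJ)/def2-SVP, in electronic energy, while the barrier, counted from the separated molecules, rises by 2.4 kcal/mol on the way from the gas phase into the SMD (solvation model based on density) continuum model of acetonitrile, at B3LYP-D3(BJ)/def2-SVP, in electronic energy. Likewise, the barrier, counted from the separated molecules, rises by 1.7 kcal/mol on the way from the gas phase into a conductor-like polarizable continuum model of toluene, at B3LYP-D3(BJ)/def2-SVP, in electronic energy, while the barrier, counted from the separated molecules, rises by 2.0 kcal/mol on the way from the gas phase into the SMD (solvation model based on density) continuum model of toluene, at B3LYP-D3(BJ)/def2-SVP, in electronic energy.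

Where does the step lead? The path ends at `C=C[C@@H:7]1[C@H:5](C(F)(F)F)[C@@H:3](C)[O:9][N:4]1C`, a ring of C7, N4, O9, C3 and C5. The step shows a reaction energy that comes to -12.5 kcal/mol between the minima at the two ends of the path, in electronic energy at B3LYP-D3(BJ)/def2-SVP in the gas phase. The step also has a reaction energy that comes to -20.7 kcal/mol between the minima at the two ends of the path, in electronic energy at ωB97M-V/def2-TZVP//B3LYP-D3(BJ)/def2-SVP in the gas phase.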